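`C[Si](C)(C)C[n:3]1[n:7][n:1][c:9](C)[n:4]1`

A trimethylsilylmethyl group sits on N3 of the ring, joined through its methylene carbon, and a methyl group sits on C9. The step as drawn is `C[Si](C)(C)C[n:3]1[n:7][n:1][c:9](C)[n:4]1>>C[Si](C)(C)C[N-:3][N+:4]#[C:9]C.[N:1]#[N:7]`. As drawn, from left to right, this step is a loss of dinitrogen from a 2-substituted tetrazole to a nitrile imine. The reactant `C[c:9]1[n:1][n:7][n:3](C[Si](C)(C)C)[n:4]1` is a five-membered ring of four nitrogens and one carbon, linked in the order N3, N7, N1, C9, N4 and back to N3. N7, N1 and N4 carry no group. Two ring bonds break: C9-N1 and N3-N7. The atoms cut out of the ring, N7 and N1, are bonded to each other and leave as dinitrogen `[N:1]#[N:7]`, where N7-N1 is drawn as a triple bond. The other product `C[C:9]#[N+:4][N-:3]C[Si](C)(C)C` is an open chain with N3, N4 and C9 in a row. C9-N4 is drawn there as a triple bond, N4 carries the positive formal charge and N3 the negative one. The silicon atom stands one carbon away from N3 and holds three methyl groups. One level serves throughout, B3LYP-D3(BJ)/def2-SVP, and the energies are electronic; each barrier stands above the reactant at its lowest located minimum; the geometries are those optimised in the gas phase, and a solvent model enters by single-point energies on them. For this step the calculation gives a barrier of 47.7 kcal/mol in a conductor-like polarizable continuum model of acetonitrile and of 48.6 kcal/mol in the SMD (solvation model based on density) continuum model of acetonitrile, a shift of +0.9 kcal/mol with the change of model. Across the 274 steps counted in this class, the median of the shifts is +1.1 kcal/mol, and +0.7 kcal/mol to +1.3 kcal/mol is the span of eight in ten; this step is one of the counted; it lies within that span. If a further step of this class is in question, the class's rule gives that step's barrier in the SMD model of acetonitrile as the one in the conductor-like model of acetonitrile plus 1.1 kcal/mol; the margin on that is 0.4 kcal/mol, the span's greatest distance from the median; that margin is on the change of model alone. Taking this step as the case, 47.7 kcal/mol plus 1.1 kcal/mol is 48.8 kcal/mol, while the SMD model of acetonitrile gives 48.6 kcal/mol, and that leaves 0.2 kcal/mol, inside the margin; the barrier in the conductor-like model of acetonitrile, left as it is, lies 0.9 kcal/mol from the value computed in the SMD model of acetonitrile.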